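`Fc1ccccc1CC[S@H+:5][SiH2-:3]`

Sulfur S5 bears a chain of two methylene groups that ends in a benzene ring, silicon Si3 bears two hydrogens, and H5 stands on S5 in the reaction as drawn: `Fc1ccccc1CC[S@H+:5][SiH2-:3]>>Fc1ccccc1CC[S:5][SiH3:3]`. The step drawn here, read from left to right, is a shift of a hydrogen from sulfur to silicon in the Lewis adduct of a silylene with a single thiol molecule, the second half of the insertion into the S-H bond, computed in the gas phase. The ring carbon that holds the chain is the neighbour of the ring carbon that holds fluorine, an ortho relationship. The reactant, `Fc1ccccc1CC[SH+:5][SiH2-:3]`, is neutral overall and has two formal charges on adjacent atoms, plus on S5 and minus on Si3. S5 has three partners in it: the methylene carbon of the chain, Si3 and H5; Si3 also has three: S5 and its two hydrogens. The product, `Fc1ccccc1CC[S:5][SiH3:3]`, is a sulfide with a silyl group on sulfur, and it has formal charges on neither atom. S5 has two partners there, the methylene carbon and Si3, and Si3 has four, S5 and three hydrogens, one of which is the former H5. On the product side Si3-H5 is the new bond; S5-H5 is lost. The two levels differ in how the energy is computed, not in the structures: the geometries are those of B3LYP-D3(BJ)/def2-SVP; reaction energies are differences between the reactant and the product, each at its lowest located minimum; the comparison is of electronic energies in the gas phase. For this step the calculation gives a reaction energy of -40.3 kcal/mol at B3LYP-D3(BJ)/def2-SVP and of -41.5 kcal/mol at ωB97M-V/def2-TZVP, a shift of -1.2 kcal/mol. In this class, with 141 steps counted, the shift has a median of -1.7 kcal/mol, eight of ten from -2.5 kcal/mol to -0.9 kcal/mol; this step is among those counted and lies inside that span. On a further step of the class, the estimate of the reaction energy at ωB97M-V/def2-TZVP is the value at B3LYP-D3(BJ)/def2-SVP less 1.7 kcal/mol, allowing 0.8 kcal/mol (how far that span reaches from its median); the margin is on the shift between the two levels alone, not on how accurate either level is. This step by the rule: -40.3 kcal/mol less 1.7 kcal/mol comes to -42.0 kcal/mol; the calculation at ωB97M-V/def2-TZVP has -41.5 kcal/mol; the difference, 0.5 kcal/mol, is inside the margin; without the median shift the two values lie 1.2 kcal/mol apart.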